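Start with what sits on the reacting atoms. The diene `C1CC1/[CH:5]=[CH:8]/[CH:7]=[CH2:4]` is an open chain of four carbons in the order C4, C7, C8, C5, with one double bond between C4 and C7 and another between C8 and C5, the two joined by the single bond C7-C8. C4 is a bare methylene end. C5, the other end, carries a cyclopropyl group, a three-membered carbon ring. The double bond between C8 and C5 is drawn trans.

What does the partner bring? `O=C1OC(=O)[CH:3]=[CH:2]1` is a cyclic anhydride, a five-membered ring of four carbons and one oxygen. C2 and C3 are the two carbons of its double bond. Each of them carries one hydrogen and one carbonyl group, and the two carbonyl carbons are linked through the ring oxygen. As drawn, the two ends of this double bond are alike.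

Which bonds have to change? C4-C2 forms and C5-C3 forms, the two new bonds that join the partners. C7-C8 rises to a double bond, while C4-C7, C8-C5 and C2-C3 each drop to a single bond. Written out with its labels, the step is `C1CC1/[CH:5]=[CH:8]/[CH:7]=[CH2:4].O=C1OC(=O)[CH:3]=[CH:2]1>>O=C1OC(=O)[C@@H:3]2[C@@H:5](C3CC3)[CH:8]=[CH:7][CH2:4][C@H:2]12`. At the transition state the reacting atoms C4, C7, C8, C5, C3 and C2 form a ring of six atoms.

Where, then, is the fork? Both paths change the same bonds, and they go by two names, exo and endo. The exo path ends in `O=C1OC(=O)[C@H:2]2[CH2:4][CH:7]=[CH:8][C@H:5](C3CC3)[C@@H:3]12`, the endo path in `O=C1OC(=O)[C@H:2]2[CH2:4][CH:7]=[CH:8][C@@H:5](C3CC3)[C@@H:3]12`. These two products have their atoms linked in the same order and differ in the configuration at C5.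

What would set the two paths apart, judging from the structures alone? The forecaster reasoned that the trans double bond would keep the cyclopropyl group on the outside of the diene. It thought that the group would reach toward the anhydride ring on neither path. The forecaster judged that the deciding force would be an attraction between the growing pi system of the diene and the carbonyl groups, and that only the endo arrangement would enjoy it. It reasoned that the exo arrangement would give up this attraction for a slight relief near the cyclopropyl end. The forecaster expected that the endo path would have the lower barrier, and that the cyclopropyl group would neither amplify nor cancel the ordinary endo preference of a cyclic anhydride.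

Unless something else is named, an energy here is an electronic energy at ωB97M-V/def2-TZVP on geometries from B3LYP-D3(BJ)/def2-SVP in the gas phase, and a barrier is counted from the separated molecules. On the order of the two paths, the blind forecast that the endo path would have the lower barrier holds: the barrier in electronic energy above the separated molecules at ωB97M-V/def2-TZVP//B3LYP-D3(BJ)/def2-SVP in the gas phase on the endo path, 10.4 kcal/mol, is lower than that on the exo path, 13.5 kcal/mol.

How wide is the gap between them? Set side by side, the barrier in electronic energy above the separated molecules at ωB97M-V/def2-TZVP//B3LYP-D3(BJ)/def2-SVP in the gas phase of the endo path lies 3.1 kcal/mol below that of the exo path. The endo path is favoured over the exo path, of the paths computed. The blind forecast of 1.8 kcal/mol for the gap by which the endo path would lie below the other, both barriers taken in electronic energy above the separated molecules at ωB97M-V/def2-TZVP//B3LYP-D3(BJ)/def2-SVP in the gas phase, came out 1.3 kcal/mol too small, which counts as a hit.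

Now the two transition states themselves. By bond order is meant the Wiberg bond order in the IAO basis, at B3LYP-D3(BJ)/def2-SVP. Measured that way, the two paths are about the same in the mean share of their change in bond order that the two forming bonds have made, the share of its change in bond order that C4-C2 has made, the share of its change in bond order that C5-C3 has made and the synchronicity, all at the transition state. As for the position on the path, the transition state is early in both paths.

What of the products, set against the starting molecules? The reaction energy in electronic energy between the separate, relaxed molecules of the two sides at ωB97M-V/def2-TZVP//B3LYP-D3(BJ)/def2-SVP in the gas phase on the exo path, -44.4 kcal/mol, and that on the endo path, -44.6 kcal/mol, are about the same.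

One last reading of the barriers comes from the level that supplied the geometries, where the barrier in electronic energy above the separated molecules at B3LYP-D3(BJ)/def2-SVP in the gas phase on the endo path, 3.4 kcal/mol, is lower than that on the exo path, 6.4 kcal/mol.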